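Question: for the reaction `C[CH:8]=[O:7].C=[C:3]=[CH:9][CH2:4]N>>C=[C:3]([CH:8](C)[OH:7])/[CH:9]=[CH:4]\N`, what would somebody who sees only the structures forecast for the barrier, for two lengths at the transition state and for the position of the saddle point, and what does the calculation give for each?

The forecaster thought at once of a thermal ene reaction, and it pictured the allene as the ene component and the aldehyde as the enophile. It reasoned that everything would happen in one pericyclic event, with six atoms in a cyclic array carrying six electrons. The amino group on C4 was thought to act as a donor on the very carbon that gives up its hydrogen, so the forecaster expected help both for the departure of H4 and for the new enamine double bond. The aldehyde, in the forecaster's view, would be an unremarkable enophile, since it carries an alkyl group and nothing that would polarise the carbonyl further. The forecaster argued that the change from a cumulated system to a conjugated diene should pull the reaction toward the product. It concluded that the barrier should lie under that of an uncatalysed carbonyl ene reaction of a plain alkene, yet it expected no easy reaction without a catalyst. For the geometry, the forecaster assumed that the hydrogen would be roughly midway in its transfer while the carbon-carbon distance would still be long. Weighing the pull of the diene against the hydrogen transfer, the forecaster judged that the transition state would be central.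

Now the structures as drawn. To fix the names, partner A is `C=[C:3]=[CH:9][CH2:4]N`, which bears C3, C4, H4 and C9, and partner B is `C[CH:8]=[O:7]`, which bears O7 and C8. C8-C3 forms between the central allene carbon and the carbonyl carbon. O7-H4 forms, and C4-H4 breaks. C3-C9 drops to a single bond, C9-C4 rises to a double bond, and C8-O7 drops to a single bond. The product `C=[C:3](/[CH:9]=[CH:4]\N)[CH:8](C)[OH:7]` carries a hydroxyl group on C8 and an amino group at the end of a diene. At the transition state the reacting atoms form a ring of six atoms, and the path has a single stage.

The carbon-carbon contact comes next. The optimised saddle point has a C8-C3 distance of 2.15 Å at the transition state, on the way to a C8-C3 distance of 1.52 Å at the product end of the path. For this contact, the blind forecast of 2.10 Å for C8-C3 at the transition state is 0.05 Å shorter than the calculated value and counts as a hit.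

The hydrogen is the second question of geometry. It starts from a C4-H4 distance of 1.10 Å at the reactant end of the path and reaches a C4-H4 distance of 1.27 Å at the transition state. The forecast of 1.35 Å for C4-H4 is 0.08 Å longer than the calculated value and counts as a hit. On the other side of the hydrogen, the calculation finds an O7-H4 distance of 1.36 Å.

How high is the climb? A word on conventions: unless something else is named, an energy here is an electronic energy at ωB97M-V/def2-TZVP on geometries from B3LYP-D3(BJ)/def2-SVP in the gas phase, and a barrier is counted from the separated molecules. On the geometry level itself the result is a 23.3 kcal/mol barrier in electronic energy above the separated molecules at B3LYP-D3(BJ)/def2-SVP in the gas phase. That value can be taken apart: the 33.4 kcal/mol of electronic energy to distort partner A, the 11.8 kcal/mol of electronic energy to distort partner B and the electronic interaction energy of -21.9 kcal/mol between them add up to the barrier of 23.3 kcal/mol in electronic energy above the separated molecules at B3LYP-D3(BJ)/def2-SVP in the gas phase. The single-point energy yields a 31.8 kcal/mol barrier in electronic energy above the separated molecules at ωB97M-V/def2-TZVP//B3LYP-D3(BJ)/def2-SVP in the gas phase. Concerning the height, the blind forecast of 27.0 kcal/mol for the barrier in electronic energy above the separated molecules at ωB97M-V/def2-TZVP//B3LYP-D3(BJ)/def2-SVP in the gas phase lies 4.8 kcal/mol under the calculated value.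

What remains is how far the bonds have come at the saddle point. For this, the charges are IAO charges and the bond orders are of Wiberg's kind, in the IAO basis, at B3LYP-D3(BJ)/def2-SVP. Bond by bond, C8-C3 stands at 39% of its change in bond order at the transition state, O7-H4 stands at 37% of its change in bond order and C4-H4 stands at 44% of its change in bond order. The computed structure also has a synchronicity of 0.95 at the transition state. In the mean, on average the three forming and breaking bonds stand at 40% of their change in bond order at the transition state. On where the saddle point lies along the path, the blind forecast that the transition state would be central does not hold: the saddle point is early.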